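What could the forecaster see, and what was hidden? It saw the drawn structures, the list of bonds that change, and the method to be used. It saw no energy, no distance and no bond order.

The drawn reaction is `[H]/[N:1]=[N+](\C)[N:8]([CH2-:5])[C@@H:9](C)[NH2:7]>>[H]/[N:7]=[CH:9]\C.CN([NH2:1])[N:8]=[CH2:5]`. The reactant `[H]/[N:1]=[N+](\C)[N:8]([CH2-:5])[C@@H:9](C)[NH2:7]` carries a formal negative charge on C5 and a formal positive charge on the nitrogen between N1 and N8. The amine nitrogen N7 holds H7 and sits on C9. To reach the products `[H]/[N:7]=[CH:9]\C` and `[CH2:5]=[N:8]N(C)[NH2:1]`, N8-C9 breaks, H7-N7 breaks, and N1-H7 forms. In the drawings C5-N8 rises to a double bond, C9-N7 rises to a double bond, and the double bond between N1 and its neighbouring nitrogen drops to a single bond. Both products are drawn without formal charges.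

The forecaster reasoned that the reactant lies high in energy, since a carbanion stands next to a cationic nitrogen unit. It reasoned that the lone pair on C5 would push into N8 and expel C9, and that this push would be the driving force. The hydrogen shift was thought to serve mainly to keep the departing nitrogen neutral and to quench the positive charge. The forecaster expected N8-C9 to be stretched clearly at the saddle point, while H7 should have moved only a short way toward N1. The forecaster argued that a strongly exothermic collapse into two neutral molecules should place the transition state early and should keep the barrier low.

What has to be known before anything else? The geometry at the saddle point, starting with the bond to carbon. The optimised structures show N8-C9 measuring 1.53 Å at the reactant end of the path and N8-C9 measuring 1.91 Å at the transition state. On this distance, the forecast of 1.95 Å for N8-C9 was 0.04 Å too long, which counts as a hit.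

Where is the hydrogen at that point? It begins with H7-N7 measuring 1.03 Å at the reactant end of the path, and the saddle point has H7-N7 measuring 1.13 Å at the transition state. Its new partner is the next thing to ask about. In the computed structure one finds N1-H7 measuring 1.53 Å, to be set beside N1-H7 measuring 1.03 Å at the product end of the path. The blind forecast of 1.45 Å for N1-H7 at the transition state was 0.08 Å too short, which counts as a hit.

Distances alone do not say how much bonding is left. A word on definitions comes here: bond orders are Wiberg bond orders in the IAO basis and charges are IAO charges, at B3LYP-D3(BJ)/def2-SVP. The breaking bonds carry a bond order of 0.48 for N8-C9 at the transition state and a bond order of 0.62 for H7-N7, and the new bond shows a bond order of 0.29 for N1-H7. The two bonds drawn as becoming double stand at a bond order of 1.52 for C5-N8 and a bond order of 1.40 for C9-N7.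

How far along is each change? In terms of progress, N8-C9 has covered 44% of the way to its product bond order, and N1-H7 has covered 29% of the way to its product bond order. For the old bond to hydrogen, H7-N7 has covered 30% of the way to its product bond order. Averaged over them, the three forming and breaking bonds have made 34% of their change in bond order on average. Concerning the place of the saddle point on the path: the blind forecast that the transition state would be early holds: this is an early transition state.

Does the path hold a resting point between its ends? According to the calculation, the path has a single stage.

What remains is the energy, and for that a convention is needed: energies are given in electronic energy at M06-2X/def2-TZVP//B3LYP-D3(BJ)/def2-SVP in the gas phase, unless something else is named, and a barrier is counted from the minimum at the reactant end of the path. Between its two ends the step has a reaction energy of -32.3 kcal/mol in electronic energy between the minima at the two ends of the path at M06-2X/def2-TZVP//B3LYP-D3(BJ)/def2-SVP in the gas phase. How high is the climb, and does the answer depend on the functional? The geometry's own method yields a barrier of 10.6 kcal/mol in electronic energy above the minimum at the reactant end of the path at B3LYP-D3(BJ)/def2-SVP in the gas phase. A second functional returns a barrier of 12.3 kcal/mol in electronic energy above the minimum at the reactant end of the path at ωB97M-V/def2-TZVP//B3LYP-D3(BJ)/def2-SVP in the gas phase. The third value is a barrier of 12.8 kcal/mol in electronic energy above the minimum at the reactant end of the path at M06-2X/def2-TZVP//B3LYP-D3(BJ)/def2-SVP in the gas phase. As to that height, the blind forecast of 12.0 kcal/mol for the barrier in electronic energy above the minimum at the reactant end of the path at M06-2X/def2-TZVP//B3LYP-D3(BJ)/def2-SVP in the gas phase was 0.8 kcal/mol too low, which counts as a hit.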